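`C[C:1]1(C)[O:7][CH:2]=[C:8]1C(=O)C(F)(F)F>>C[C:1](C)=[C:8](C(=O)C(F)(F)F)[CH:2]=[O:7]`

`C[C:1]1(C)[O:7][CH:2]=[C:8]1c1cc(F)cc(F)c1>>C[C:1](C)=[C:8](c1cc(F)cc(F)c1)[CH:2]=[O:7]`

As drawn, from left to right, either reaction is a four-electron ring opening of a 2H-oxete.

What stays the same in both reactions is the ring and the set of atoms that react. Each reactant holds a ring of four atoms, three carbons and one oxygen. Within that ring, C1 carries two methyl groups and is bonded to O7 and C8, while C2 carries one hydrogen and links O7 to C8 through a double bond. The one bond that breaks as drawn is O7-C1, and no bond forms between atoms that were apart. In the same step, O7-C2 rises to a double bond, C8-C1 rises to a double bond, and C2-C8 drops to a single bond. The one group that is changed stands on C8, next to C1, which is an end of the breaking bond. In the trifluoroacetyl member, C8 bears a trifluoroacetyl group through its carbonyl carbon; in the 3,5-difluorophenyl member, it bears a 3,5-difluorophenyl ring through a ring carbon. Each product is an open chain and an aldehyde, with C2 as the aldehyde carbon and C1 as the carbon that holds the two methyl groups at the end of a carbon-carbon double bond. C8 carries the varied group in the product as well.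

The two barriers have the same kind of zero: the reactant at its lowest located minimum; at 1.0 kcal/mol or less a gap counts as too close to call; one set of geometries, from the gas phase, serves both media; all barriers here are electronic energies from one level, B3LYP-D3(BJ)/def2-SVP.

For the trifluoroacetyl member the barrier in the gas phase is 18.9 kcal/mol, for the 3,5-difluorophenyl member it is 24.2 kcal/mol; between the two lies a gap of 5.3 kcal/mol, the trifluoroacetyl member being the lower.

The trifluoroacetyl member comes to a barrier of 16.5 kcal/mol in a conductor-like polarizable continuum model of acetonitrile, the 3,5-difluorophenyl member to one of 22.0 kcal/mol: the trifluoroacetyl member has the lower barrier, by 5.5 kcal/mol.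

Going from the gas phase to the conductor-like model of acetonitrile, the barrier of the trifluoroacetyl member moves by -2.4 kcal/mol, that of the 3,5-difluorophenyl member by -2.2 kcal/mol; with its sign, as the 3,5-difluorophenyl member's barrier less the trifluoroacetyl member's, the gap reads +5.3 kcal/mol and then +5.5 kcal/mol: a move of 0.2 kcal/mol.

Taking the counted pairs of the class together, 368 pairs of 264 reactions, 1.8 kcal/mol is the median size of a barrier's move and 0.4 kcal/mol that of a gap's; eight of ten gaps move by 0.9 kcal/mol or less; of the 296 pairs whose gap is called in the gas phase, the order in the conductor-like model of acetonitrile is the same in 287, the reverse in none and too close to call in 9; the count takes in this pair too.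

For a further pair of this class, the gap in the conductor-like model of acetonitrile is estimated as the gap in the gas phase, plus or minus 0.9 kcal/mol in eight cases of ten; the barriers themselves move at least twice as far: 1.8 kcal/mol in the median against 0.4 kcal/mol; these numbers leave aside how near the continuum model comes to the truth.

This pair's gap moves by 0.2 kcal/mol, within the allowance of 0.9 kcal/mol; the order of the two holds, with the trifluoroacetyl member the lower in the gas phase as in the conductor-like model of acetonitrile.

How often such an estimate holds was counted on some computed cases of the class; for further cases it may hold less often.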